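`Cl[C:9]([CH:8]=[C:1]=[O:4])=[O:2].[CH:3]#[CH:6]`

The bonds to be made are O2-C3 and C1-C6, and every connection drawn on the left survives in `Cl[C:9]([CH:8]=[C:1]=[O:4])=[O:2].[CH:3]#[CH:6]>>Cl[c:9]1[cH:8][c:1](=[O:4])[cH:6][cH:3][o:2]1`.

The step drawn here, read from left to right, is a [4+2] cycloaddition of an alpha-oxoketene with an alkyne to a 4H-pyran-4-one.

What are the two molecules? The ketene is a chain of three carbons. C9 carries the chlorine and is doubly bonded to O2, an acid chloride group. C9 is singly bonded to C8, and C8 bears one hydrogen. C8 is doubly bonded to C1, and C1 is doubly bonded to O4, so C1 stands in the middle of the two double bonds of the ketene unit. The alkyne is acetylene: C3 and C6 are joined by a triple bond, and each bears one hydrogen.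

Which atoms meet? O2, the oxygen of the acid chloride group, forms a new single bond to C3 at one end of the alkyne. C1, the central carbon of the ketene unit, forms a new single bond to C6 at the other end.

What becomes of the bonds already present? O2-C9 drops to a single bond. C8-C1 drops to a single bond. C9-C8 rises to a double bond. C3-C6 goes from a triple bond to a double bond. O4-C1 is drawn as a double bond on both sides of the arrow.

What is new in the product? A six-membered ring has closed, with O2 as its one oxygen. C1 now bears O4 as a ring ketone, C9 bears the chlorine next to the ring oxygen, and C3, C6 and C8 each keep their hydrogen.

Counted from the separated molecules; in this class two molecules meet at the saddle point; all at B3LYP-D3(BJ)/def2-SVP in the gas phase, the geometries and harmonic frequencies too. Added here is the change in zero-point energy, the energy that a molecule's vibrations keep even at absolute zero. A correction of +1.1 kcal/mol leads from 16.7 kcal/mol in electronic energy to 17.8 kcal/mol with zero-point energy. In the 239 reactions counted for this class the median correction is +1.0 kcal/mol, four in five from +0.7 kcal/mol to +1.3 kcal/mol. Adding 1.0 kcal/mol to the electronic barrier of each of these reactions gave the one with zero-point energy to within 0.3 kcal/mol in at least four cases in five: the margin to keep. Here: 17.7 kcal/mol by the sum, 17.8 kcal/mol by the calculation: 0.1 kcal/mol apart, inside the margin. With the geometries unchanged, a better level, ωB97M-V/def2-TZVP, gives this step an electronic barrier of 24.2 kcal/mol.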